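At the sight of `C=C/[CH:9]=[N+:7](/C)[CH2-:6].COC[CH:8]=[CH2:4]>>C=C[C@@H:9]1[N:7](C)[CH2:6][C@@H:8](COC)[CH2:4]1` the forecaster thought first of the methoxymethyl group on C8, which would offer the double bond no conjugating acceptor.

As drawn, from left to right, this step is a 1,3-dipolar cycloaddition of an azomethine ylide to an alkene.

Partner A is `C=C/[CH:9]=[N+:7](\[CH2-:6])C`, which bears C6, N7 and C9, and partner B is `[CH2:4]=[CH:8]COC`, which bears C4 and C8. In partner A, C6 is a methylene end bound to N7, N7 carries a methyl group and the formal positive charge, and C9 carries a vinyl group. In partner B, C8 carries the methoxymethyl group and C4 is the terminal methylene. Two bonds form, C9-C4 and C6-C8, and they close a ring of five atoms: N7, C6, C8, C4 and C9. The C4-C8 double bond drops to a single bond, and so does the C9-N7 double bond.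

What barrier should such a pair face? The forecaster reasoned that partner B would be an unactivated alkene and that partner A would be the electron-rich side of the pair. The vinyl group on C9 should stabilize partner A by conjugation, which should make it less reactive. The forecaster assumed that the cost of organizing two molecules into a cycle would come on top of the electronic barrier. It concluded that each of these points would add to the barrier above the complex.

What about the two new bonds? C6 should be the more nucleophilic end of partner A, and C9 should spread its charge into the vinyl group. Each forming bond would pair a substituted carbon with an unsubstituted one. The forecaster inferred that C6-C8 would be somewhat shorter than C9-C4. It concluded that the conjugation of the vinyl group would be only partly disrupted at the transition state, and that this transition state would be central.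

Now to the optimised structure. The saddle point in the calculation is the endo one, and its reacting atoms form a ring of five atoms. How close have the new partners in bonding come? The saddle point has a C6-C8 distance of 2.34 Å at the transition state. The forecast of 2.22 Å for C6-C8 proved 0.12 Å too short, which counts as a hit. On the other side of the ring, the optimised geometry has a C9-C4 distance of 2.49 Å. The forecast of 2.32 Å for C9-C4 proved 0.17 Å too short. C6-C8 at the transition state, 2.34 Å, is shorter than C9-C4, 2.49 Å. For comparison, the closed ring has a C6-C8 distance of 1.54 Å at the product end of the path and a C9-C4 distance of 1.55 Å.

Bond orders are Wiberg bond orders in the IAO basis and charges are IAO charges, at B3LYP-D3(BJ)/def2-SVP. On that footing, what do the bonds carry at the saddle point? The two new contacts show a bond order of 0.30 for C6-C8 at the transition state and a bond order of 0.25 for C9-C4. Among the bonds of the two partners, the calculation has a bond order of 1.26 for C9-N7, a bond order of 1.31 for N7-C6 and a bond order of 1.62 for C4-C8. Turning these into progress, C9-C4 has made 23% of its change in bond order, and C6-C8 has made 28% of its change in bond order. On average the two forming bonds stand at 26% of their change in bond order. At the transition state, C6-C8 and C9-C4 are about equally far along, with a synchronicity of 0.91 at the transition state. The blind forecast that the transition state would be central does not hold: this is an early transition state.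

What does it cost to bring the partners into this geometry? Here the level is ωB97M-V/def2-TZVP//B3LYP-D3(BJ)/def2-SVP in the gas phase, energies are told in free energy (low modes after Grimme, 1 atm) and a barrier is measured from the complex of the two partners, save where something else is named. The electronic distortion energy of partner A at B3LYP-D3(BJ)/def2-SVP in the gas phase, 8.3 kcal/mol, is larger than that of partner B, 6.2 kcal/mol. Against this cost stands an electronic interaction energy of -15.8 kcal/mol between the two distorted partners at the transition state at B3LYP-D3(BJ)/def2-SVP in the gas phase. As for the electrons passing between the two, partner A has given up 0.13 e of charge at the transition state, and partner B has taken up 0.13 e of charge at the transition state.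

What remains is the shape of the path and its height. The path has a single stage. From end to end the path has a reaction energy that comes to -56.3 kcal/mol between the minima at the two ends of the path, in free energy (low modes after Grimme, 1 atm) at ωB97M-V/def2-TZVP//B3LYP-D3(BJ)/def2-SVP in the gas phase. The climb to the saddle point comes out as an 8.2 kcal/mol barrier above the complex of the two partners, in free energy (low modes after Grimme, 1 atm) at ωB97M-V/def2-TZVP//B3LYP-D3(BJ)/def2-SVP in the gas phase. The blind forecast of 24.0 kcal/mol for the barrier in free energy (low modes after Grimme, 1 atm) above the complex of the two partners at ωB97M-V/def2-TZVP//B3LYP-D3(BJ)/def2-SVP in the gas phase proved 15.8 kcal/mol too high.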